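On seeing `[H]/N=[C:1](\C)[C@@H:8](C)[CH2:5][OH:7]`, the forecaster thought of a fragmentation through a small ring. As drawn, the hydroxyl oxygen O7 sits on the methylene carbon C5, C5 is bonded to the methyl-bearing carbon C8, and C8 is bonded to the imine carbon C1. The products are propene, `[CH2:5]=[CH:8]C`, and `[H]/N=[C:1](\C)[OH:7]`. To get from one side to the other, C1-O7 forms, C8-C1 breaks and C5-O7 breaks, while C8 and C5 become the two ends of the alkene. The reacting atoms C1, C8, C5 and O7 close a ring of four atoms at the transition state.

The forecaster reasoned that a cyclic rearrangement of this kind would lack the orbital arrangement that makes other pericyclic steps easy. It reasoned further that a carbon-oxygen bond and a carbon-carbon bond would have to be given up in the same step, and that this should push the barrier up. Some relief was expected from the imine nitrogen, which the forecaster thought could take up electron density as the oxygen adds to the imine carbon. The forecaster judged the neutral hydroxyl oxygen to be a weak nucleophile, and it expected the barrier to stay below the cost of simple homolysis. For the geometry, the forecaster pictured a roughly rhomboidal arrangement. The oxygen would have to stay close to both carbons during its transfer, so the breaking carbon-oxygen bond should be stretched only moderately. The forecaster argued that the carbon-carbon cleavage would reach a more product-like distance, so that this bond should be the more stretched of the two. The transition state as a whole was expected to sit near the middle of the path.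

The geometry of the optimised saddle point comes before the energy. At the start of the reaction the calculation has C8-C1 measuring 1.52 Å at the reactant end of the path, and the saddle point has C8-C1 measuring 1.84 Å at the transition state. On this carbon-carbon distance, the forecast of 2.15 Å for C8-C1 is 0.31 Å longer than the calculated value. The bond that ties the oxygen to the methylene carbon begins with C5-O7 measuring 1.40 Å at the reactant end of the path, and the optimised saddle point shows C5-O7 measuring 1.85 Å at the transition state. The forecast of 1.95 Å for C5-O7 is 0.10 Å longer than the calculated value and counts as a hit. The guess that C8-C1 would be the more stretched of the two breaking bonds does not hold, however, as C5-O7 has lengthened more. The new bond to the imine carbon is found with C1-O7 measuring 1.55 Å, against C1-O7 measuring 1.35 Å at the product end of the path. The stationary point carries a single imaginary frequency of 680i cm-1; of the stretching of the three forming and breaking bonds in the imaginary mode, C5-O7 makes up 47%, and of the stretching of the three forming and breaking bonds in the imaginary mode, C8-C1 makes up 37%.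

How far each bond has come is a matter of bond orders, and here the charges are IAO charges and the bond orders are of Wiberg's kind, in the IAO basis. By this count C1-O7 has covered 67% of the way to its product bond order at the transition state, whereas C8-C1 has covered 41% of the way to its product bond order. For the oxygen's old bond, C5-O7 has covered 53% of the way to its product bond order. The link between the two alkene carbons has a C8-C5 bond order of 1.22. Over the ring, the three forming and breaking bonds have made 54% of their change in bond order on average, and the analysis assigns a synchronicity of 0.88 at the transition state. As to where the saddle point lies along the path, the blind forecast that the transition state would be central holds: this is a central transition state. The sequence of events is settled for one pair of bonds: along the path C1-O7 changes before C8-C1, and the path has a single stage.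

The charges on the two atoms that join can be set beside their starting values. The imine carbon goes from 0.21 e on C1 at the reactant end of the path to 0.34 e on C1 at the transition state. The oxygen goes from -0.56 e on O7 at the reactant end of the path to -0.45 e on O7 at the transition state.

What remains is the energy, for which energies are given in electronic energy at B3LYP-D3(BJ)/def2-SVP in the gas phase, unless something else is named, and a barrier is counted from the minimum at the reactant end of the path. Fragmentation into propene and its partner has a reaction energy in electronic energy between the minima at the two ends of the path at B3LYP-D3(BJ)/def2-SVP in the gas phase that comes to 10.0 kcal/mol. Passing through the four-membered ring costs a barrier of 81.2 kcal/mol in electronic energy above the minimum at the reactant end of the path at B3LYP-D3(BJ)/def2-SVP in the gas phase. Set against that figure, the blind forecast of 58.0 kcal/mol for the barrier in electronic energy above the minimum at the reactant end of the path at B3LYP-D3(BJ)/def2-SVP in the gas phase lies 23.2 kcal/mol under the calculated value.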